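Reacting atoms first, and what hangs on them in the drawing: `CC/[N:4]=[C:2](\C(C)C)[N:3](C)[C:7](C)=O>>CC[N:4](/[C:2](C(C)C)=[N:3]/C)[C:7](C)=O`. As drawn, from left to right, this step is a 1,3-shift of an acyl group between the two nitrogens of an amidine. Reactant, left side: N3 carries a methyl group and an acetyl group, whose carbonyl carbon is C7, and it is singly bonded to C2. C7 itself has a methyl group and a doubly bonded oxygen. N4 carries an ethyl group and is doubly bonded to C2. C2 has an isopropyl group as its third substituent. Neither nitrogen has a hydrogen on it, and the molecule is neutral, with no formal charge anywhere. Note to self on the bonds: C7-N4 forms and C7-N3 breaks, and C7 passes from N3 to N4 with its methyl group and oxygen. N3-C2 rises to a double bond. C2-N4 drops to a single bond. Product, right side: N4 now holds the ethyl group, the acetyl group and C2; N3 holds a methyl group and C2 alone. Every barrier here is an electronic energy at B3LYP-D3(BJ)/def2-SVP; no structure was relaxed in a solvent model: each such model acts on the gas-phase geometries as they are; every barrier is taken from the reactant at its lowest located minimum. This step has a barrier of 28.5 kcal/mol in the gas phase and one of 26.5 kcal/mol in a conductor-like polarizable continuum model of toluene; that makes a shift of -2.0 kcal/mol. In the class as counted, 86 steps, this change of medium moves the barrier by -1.1 kcal/mol in the median; -2.0 kcal/mol to -0.4 kcal/mol covers eight of ten steps; this step is one of the counted; it lies at the lower edge of that span. For a further step that belongs to this class, its barrier in the gas phase less 1.1 kcal/mol stands for the one in the conductor-like model of toluene, plus or minus 0.9 kcal/mol, the span's greatest distance from the median; such a margin leaves the continuum model's own error aside; more than half of the median shift is margin here (0.9 kcal/mol of 1.1 kcal/mol): the direction carries to a further step, the size much less so. With this step's own numbers the rule reads 28.5 kcal/mol less 1.1 kcal/mol, or 27.4 kcal/mol; the barrier computed in the conductor-like model of toluene is 26.5 kcal/mol, so that 0.9 kcal/mol lies between the two, inside the margin; had nothing been taken off, 2.0 kcal/mol would lie between the two.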